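Here is the step on the board today: `COc1ccccc1[C:3]1=[C:9](C)[CH2:1][O:7][C:6](=O)[CH2:8]1>>COc1ccccc1[C:3]([C:9](C)=[CH2:1])=[CH2:8].O=[C:6]=[O:7]`. The forecaster thought at once of an unsaturated six-membered lactone that would give up carbon dioxide. The step drawn here, read from left to right, is a retro-hetero-Diels-Alder loss of carbon dioxide from a 3,6-dihydro-2-pyranone to a diene.

Before we go on, read the drawing with me. Count the ring: C3, C9, C1, O7, C6, C8, six atoms, and C8 joins back to C3. C3 carries the ortho-methoxyphenyl group, C9 carries the methyl group, and C6 is the carbonyl carbon of the ester. Which bonds have to go? C8-C6 breaks and C1-O7 breaks. What do the drawn structures ask of the rest? C3-C9 drops to a single bond, C8-C3 rises to a double bond, C9-C1 rises to a double bond, and O7-C6 rises to a double bond. C6 and O7 leave as carbon dioxide, and C8, C3, C9 and C1 remain as the diene.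

How would the two breaks share the work? The forecaster reasoned that they would run in one concerted event, with one bond clearly ahead of the other. From the structures one would expect C1-O7 to be the weaker and more polarizable of the pair. The forecaster argued that stretching this bond would build partial carboxylate character on the leaving fragment and partial allylic cation character across C1, C9 and C3. The methyl group on C9 and the ortho-methoxyphenyl group on C3 should support that cation, and the aryl group should do so more strongly. C8-C6 should trail because breaking it early would put negative charge on C8 with less support. So the forecaster expected a transition state with C1-O7 stretched well beyond C8-C6.

And the climb? The forecaster reasoned that the ester group would have to be disrupted on the way, and that the gain from forming carbon dioxide would arrive only late. It thought that the aryl and methyl groups would lower the barrier somewhat. The forecaster pictured both bonds as substantially but incompletely broken at the transition state, and it concluded that this point would sit in the middle of the path.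

Now turn to the calculation, and start with the bonds themselves. Take C1-O7. The optimised structure has C1-O7 at 1.43 Å at the reactant end of the path, and next comes C1-O7 at 2.27 Å at the transition state. The forecast of 2.35 Å for C1-O7 is 0.08 Å longer than the calculated value and counts as a hit.

Now take C8-C6, the second bond that has to go. Here you find C8-C6 at 1.52 Å at the reactant end of the path, and next comes C8-C6 at 1.71 Å at the transition state. The forecast of 2.15 Å for C8-C6 is 0.44 Å longer than the calculated value.

What does the step cost you in energy? What follows is electronic energy at ωB97M-V/def2-TZVP on geometries from B3LYP-D3(BJ)/def2-SVP in the gas phase wherever nothing else is named, with each barrier counted from the minimum at the reactant end of the path. Look at the two ends of the step: the calculation gives a reaction energy of 1.5 kcal/mol in electronic energy between the minima at the two ends of the path at ωB97M-V/def2-TZVP//B3LYP-D3(BJ)/def2-SVP in the gas phase. The climb between them comes out as a barrier in electronic energy above the minimum at the reactant end of the path at ωB97M-V/def2-TZVP//B3LYP-D3(BJ)/def2-SVP in the gas phase that comes to 43.7 kcal/mol. The blind forecast of 42.0 kcal/mol for the barrier in electronic energy above the minimum at the reactant end of the path at ωB97M-V/def2-TZVP//B3LYP-D3(BJ)/def2-SVP in the gas phase lies 1.7 kcal/mol under the calculated value and counts as a hit.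

What does the saddle point look like from the inside? You need one definition for that: by bond order is meant the Wiberg bond order in the IAO basis, by charge the IAO charge, at B3LYP-D3(BJ)/def2-SVP. Start with the two bonds on their way out. The bond order of C8-C6 at the transition state, 0.68, is larger than that of C1-O7, 0.24. In the part of the ring that becomes the diene, the saddle point has a bond order of 1.22 for C8-C3 at the transition state, a bond order of 1.52 for C9-C1 and a bond order of 1.32 for C3-C9. In the departing carbon dioxide stands a bond order of 1.51 for O7-C6.

How much of its change has each breaking bond made by then? C1-O7 has made 74% of its change in bond order, and C8-C6 has made 30% of its change in bond order. The two breaking bonds have made 52% of their change in bond order on average. And the path as a whole? The path has a single stage. The blind forecast that the transition state would be central holds: the transition state is central.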